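Both paths start from one molecule, `CO[C:5](=O)[C@@:3]1(C)[CH:1]=[CH:4][C:9](c2ccccc2Cl)=[CH:6]1`. Its ring holds five carbons: C3, C1, C4, C9 and C6. C3 is the one saturated ring atom and carries a methyl group and the ester group, whose carbonyl carbon is C5. C1-C4 and C6-C9 are the two ring double bonds, and C9 carries the chlorophenyl group.

On both paths the ester group leaves C3 and moves to a ring neighbour, and C5-C3 breaks in each case. The methyl group stays on C3. In both products C4-C9 rises to a double bond, while C1-C4 and C6-C9 drop to single bonds. The carbon that receives the ester group keeps its hydrogen and becomes the saturated ring atom.

The fork lies in that receiving carbon. C3 has two ring neighbours, C6 and C1. C6 is bonded to C9, the carbon with the chlorophenyl group, and C1 is bonded to C4, which carries a hydrogen. The shift towards the group takes C5 to C6: `CO[C:5](=O)[C@@:3]1(C)[CH:1]=[CH:4][C:9](c2ccccc2Cl)=[CH:6]1>>CO[C:5](=O)[C@H:6]1[C:3](C)=[CH:1][CH:4]=[C:9]1c1ccccc1Cl`. Here C5-C6 forms, and C3-C1 rises to a double bond. The shift to the remote carbon takes C5 to C1: `CO[C:5](=O)[C@@:3]1(C)[CH:1]=[CH:4][C:9](c2ccccc2Cl)=[CH:6]1>>CO[C:5](=O)[C@@H:1]1[C:3](C)=[CH:6][C:9](c2ccccc2Cl)=[CH:4]1`. Here C5-C1 forms, and C3-C6 rises to a double bond. In the product of the shift towards the group, the carbon with the ester group, C6, is bonded directly to C9. In the product of the shift to the remote carbon, C4 stands between C1 and C9.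

What is open can be put as questions. How long are the two changing bonds at each transition state, and how far have they come? How high is each barrier? Where do the two transition states differ, beyond the carbon that receives C5?

Take the shift towards the group. The optimised structure has 1.84 Å for C5-C6 and 1.86 Å for C5-C3 at the transition state of the shift towards the group path. How far have these two bonds come? Bond orders are Wiberg bond orders in the IAO basis, at B3LYP-D3(BJ)/def2-SVP. On that measure, C5-C6 stands at 48% of its change in bond order at the transition state of the shift towards the group path, and C5-C3 stands at 51% of its change in bond order.

The shift to the remote carbon comes next. Its optimised structure shows 1.89 Å for C5-C1 and 1.90 Å for C5-C3 at the transition state of the shift to the remote carbon path. In bond order, C5-C1 stands at 45% of its change in bond order, and C5-C3 stands at 54% of its change in bond order.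

With both structures in hand, the question of height can be taken up. Energies are given in electronic energy at ωB97M-V/def2-TZVP//B3LYP-D3(BJ)/def2-SVP in the gas phase, unless something else is named, and a barrier is counted from the reactant at its lowest located minimum. In the calculation, from the shift towards the group path to the shift to the remote carbon path the barrier in electronic energy above the reactant at its lowest located minimum at ωB97M-V/def2-TZVP//B3LYP-D3(BJ)/def2-SVP in the gas phase goes up by 2.5 kcal/mol, from 28.7 kcal/mol to 31.2 kcal/mol. The shift towards the group path is favoured over the shift to the remote carbon path, of the paths computed.

Where do the transition states differ? Start with the bond that breaks on both paths: C5-C3 at the transition state of the shift to the remote carbon path, 1.90 Å, is longer than that bond at the transition state of the shift towards the group path, 1.86 Å. In bond order, the share of its change in bond order that C5-C3 has made at the transition state of the shift towards the group path, 51%, and that at the transition state of the shift to the remote carbon path, 54%, are about the same. Within the shift towards the group, C5-C3 and C5-C6 are about equally far along at the transition state of the shift towards the group path. As for position along the path, the transition state is central in both paths.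

Then the two products, each set against the reactant. The reaction energy in electronic energy between the separate, relaxed molecules of the two sides at ωB97M-V/def2-TZVP//B3LYP-D3(BJ)/def2-SVP in the gas phase on the shift towards the group path, -3.2 kcal/mol, and that on the shift to the remote carbon path, -3.0 kcal/mol, are about the same.

One comparison of the barriers remains: the barrier in electronic energy above the reactant at its lowest located minimum at B3LYP-D3(BJ)/def2-SVP in the gas phase on the shift towards the group path, 25.1 kcal/mol, is lower than that on the shift to the remote carbon path, 28.9 kcal/mol.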